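The reaction as drawn, `CC[C@H:6]([C:9](C)=[O:5])[Si:7](C)(C)C>>CC/[CH:6]=[C:9](\C)[O:5][Si:7](C)(C)C`, places a trimethylsilyl group and an ethyl group on the carbon next to a ketone: C6 bears the ethyl group, one hydrogen, Si7 and the carbonyl carbon C9. The step drawn here, read from left to right, is a 1,3-shift of a silyl group from carbon to oxygen. The reactant is an alpha-silyl ketone. Its four substituents on C6 are all different, and C6 is drawn as a stereocentre with a defined configuration. C9 carries a methyl group and is doubly bonded to O5, which bears no other atom. Si7 is bonded to C6 and to three methyl groups. Neither molecule carries a formal charge, and the two are isomers. Four bonds change. Si7-O5 forms, a new bond between the silicon and the oxygen of the ketone. Si7-C6 breaks in the same step. C6-C9 rises to a double bond. C9-O5 drops to a single bond. The ethyl group, the hydrogen on C6, the methyl group on C9 and the three methyl groups on Si7 take no part in these changes. The product is a silyl enol ether. O5 now bears Si7 and C9, and C6, with its ethyl group and hydrogen, is now a trigonal alkene carbon doubly bonded to C9, with the stereocentre gone. The new double bond is drawn with the ethyl group on C6 cis to the methyl group on C9. Geometries from B3LYP-D3(BJ)/def2-SVP; on them electronic energies in the gas phase, barriers from the reactant at its lowest located minimum. Between M06-2X/def2-TZVP and ωB97M-V/def2-TZVP this step's barrier moves by -0.8 kcal/mol: from 30.4 kcal/mol to 29.6 kcal/mol. For that change the class's median is -0.6 kcal/mol over 118 steps computed alike; eight of ten lie between -0.9 kcal/mol and -0.4 kcal/mol; this step lies inside that span. For a next step of this class computed alike: add the class's median to the barrier at M06-2X/def2-TZVP and allow for 0.3 kcal/mol: in eight of ten or more of these steps the sum lay that near the barrier at ωB97M-V/def2-TZVP. On this step itself 30.4 kcal/mol with the median added gives 29.8 kcal/mol, 0.2 kcal/mol from the 29.6 kcal/mol at ωB97M-V/def2-TZVP: within that allowance; without the median added the miss is 0.8 kcal/mol; this step is one of the 118 steps counted.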